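`[F:2][C:6][F:8].COc1ccccc1C(C)(C)[C:7]#[CH:4]>>COc1ccccc1C(C)(C)[C:7]1=[CH:4][C:6]1([F:2])[F:8]`

`[F:2][C:6][F:8].CC(C)(c1ccc(Cl)cc1)[C:7]#[CH:4]>>CC(C)(c1ccc(Cl)cc1)[C:7]1=[CH:4][C:6]1([F:2])[F:8]`

One class holds both reactions shown: taken from left to right as drawn, either one is an addition of a singlet carbene to an alkyne (a cyclopropene forms).

The single change between the two structures is one group on the benzene ring. The 2-methoxyphenyl member has a methoxy group on the carbon next to the ring carbon that holds the side chain, and the 4-chlorophenyl member has a chlorine on the carbon opposite that ring carbon.

The left-hand side of each reaction holds two molecules. One is the carbene, with C6 bonded to F2 and F8. The other is a terminal alkyne: C4 carries a hydrogen and is triply bonded to C7, and C7 is bonded to a quaternary carbon that also holds two methyl groups and the benzene ring. The right-hand side of each reaction holds one molecule, with a three-membered ring.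

In both reactions, the right-hand side has two bonds that the left-hand side has not: C6-C4 and C6-C7. No link between two atoms is gone, but the triple bond C4-C7 of the alkyne appears as a double bond in the ring.

The quaternary carbon stands between C7 and the benzene ring on both sides. The changed group is therefore further off: it sits neither on C4, C6 or C7 nor next to one of them.

Lower means further towards the negative; at 1.0 kcal/mol or less apart, two reaction energies are too close to call; a reaction energy is, for both members, the difference between the separate, relaxed molecules of the two sides, left-hand side subtracted from right-hand side; the reaction energies compared are electronic ones, from the single level B3LYP-D3(BJ)/def2-SVP; structures are not part of the comparison: reactants and products are the gas-phase ones in both media.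

For the reaction energy in the gas phase the calculation returns -60.1 kcal/mol for the 2-methoxyphenyl member and -58.4 kcal/mol for the 4-chlorophenyl member, so that the 2-methoxyphenyl member lies 1.7 kcal/mol lower.

The 2-methoxyphenyl member has a reaction energy of -59.9 kcal/mol in a conductor-like polarizable continuum model of toluene, the 4-chlorophenyl member one of -58.2 kcal/mol: the 2-methoxyphenyl member is lower in reaction energy by 1.7 kcal/mol.

The 4-chlorophenyl member's reaction energy less the 2-methoxyphenyl member's equals the energy of an exchange on paper, in which the 4-chlorophenyl member's reaction runs forwards and the 2-methoxyphenyl member's backwards.

From the gas phase to the conductor-like model of toluene, +0.2 kcal/mol is the shift of the 2-methoxyphenyl member's reaction energy and +0.2 kcal/mol that of the 4-chlorophenyl member's; the difference is +1.7 kcal/mol both times: unchanged to the tenth.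

Within the class (249 counted pairs from 147 reactions), 0.2 kcal/mol is the median size of a difference's change, 0.3 kcal/mol that of a reaction energy's shift; in eight pairs out of ten the change is 0.4 kcal/mol or less; a lower member can be named in the gas phase in 101 pairs: in the conductor-like model of toluene the same member is lower in 82, the other in none, and the call is too close in 19; the pairs counted for the class include this pair.

Looking ahead to the next pair of this class, carry the difference in the gas phase over unchanged; eight times out of ten the difference in the conductor-like model of toluene lies within 0.4 kcal/mol of that; of the 101 ranked pairs the ranking survives in 82; a difference changes by 0.2 kcal/mol in the median, a reaction energy on its own shifts by 0.3 kcal/mol: more, though not twice as much; the counts compare one setting with the other and give no verdict on the continuum model.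

The rule holds exactly here: the difference is the same to the tenth at both settings; the ranking is the same both times: the 2-methoxyphenyl member lies lower in the gas phase and in the conductor-like model of toluene.

How often such an estimate holds was counted on some computed cases of the class; for further cases it may hold less often.

The gas-phase reaction energies are better taken from ωB97M-V/def2-TZVP, which on the same geometries gives -52.7 kcal/mol for the 2-methoxyphenyl member and -50.8 kcal/mol for the 4-chlorophenyl member.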